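`CC(=O)[CH:5]=[N+:1]=[N-:8].FC(F)(F)[C:9]#[N:4]>>CC(=O)[C@H:5]1[N:1]=[N:8][N:4]=[C:9]1C(F)(F)F`

`CC(=O)[CH:5]=[N+:1]=[N-:8].c1coc([C:9]#[N:4])n1>>CC(=O)[C@@H:5]1[N:1]=[N:8][N:4]=[C:9]1c1ncco1`

The two reactions shown share their class: either one, taken from left to right as drawn, is a 1,3-dipolar cycloaddition of a diazo compound to a cyano group.

Both members start from the same diazo compound, `CC(=O)[CH:5]=[N+:1]=[N-:8]`, and both give it a partner with a cyano group, made up of C9 and N4. In the diazo compound, C5 carries the acetyl group and a hydrogen, N1 is joined to C5, and N8 is the end nitrogen. The left-hand side of each reaction holds two separate molecules: the trifluoromethyl member has `FC(F)(F)[C:9]#[N:4]` as its partner, and the oxazol-2-yl member has `c1coc([C:9]#[N:4])n1`. The right-hand side holds one molecule, `CC(=O)[C@H:5]1[N:1]=[N:8][N:4]=[C:9]1C(F)(F)F` for the trifluoromethyl member and `CC(=O)[C@@H:5]1[N:1]=[N:8][N:4]=[C:9]1c1ncco1` for the oxazol-2-yl member, each built on a ring of five atoms: C5, N1, N8, N4 and C9. In both reactions, the right-hand side has two bonds that the left-hand side lacks: C5-C9 and N8-N4. C5-N1 drops to a single bond, and C9-N4 is triple on the left and double on the right. The formal charges on N1 and N8 are gone. The one group that is changed is the group on C9: trifluoromethyl in one member, oxazol-2-yl in the other. On each side it sits on C9, an atom whose bonds change: the cyano carbon on the left, a ring atom on the right.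

Either member's reaction energy is a difference between the separate, relaxed molecules of the two sides: right-hand side less left-hand side; which member has the lower, that is the more negative, reaction energy is said only for differences above 1.0 kcal/mol; the same structures, optimised at B3LYP-D3(BJ)/def2-SVP, are used for both kinds of energy, and the harmonic frequencies come from that level; the four reaction energies are computed at B3LYP-D3(BJ)/def2-SVP for the gas phase; free energy is meant at 298.15 K, with each molecule as an ideal gas at 1 atm; two molecules end as one in both reactions: translation and rotation are given up for vibration, a loss of entropy that the free energy counts and the electronic energy does not.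

The trifluoromethyl member has a reaction energy of -9.6 kcal/mol in electronic energy, the oxazol-2-yl member one of -8.9 kcal/mol: too close to call, the difference being 0.7 kcal/mol.

In free energy the reaction energy of the trifluoromethyl member is 5.9 kcal/mol and that of the oxazol-2-yl member 7.5 kcal/mol; the trifluoromethyl member's reaction energy is the lower of the two, by 1.6 kcal/mol.

The oxazol-2-yl member's reaction energy less the trifluoromethyl member's equals the energy of an exchange on paper, in which the oxazol-2-yl member's reaction runs forwards and the trifluoromethyl member's backwards.

As the kind of energy changes, the trifluoromethyl member's reaction energy shifts by +15.5 kcal/mol, the oxazol-2-yl member's by +16.4 kcal/mol; that takes the difference from +0.7 kcal/mol to +1.6 kcal/mol: a change of 0.9 kcal/mol.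

For 47 counted pairs from 39 reactions of the class, by size, reaction energies shift by 17.2 kcal/mol in the median and differences change by 0.5 kcal/mol; eight in ten differences change by no more than 1.3 kcal/mol; ranking is possible in electronic energy for 38 pairs: in free energy the ranking comes out the same in 29, opposite in none, too close to call in 9; the pairs counted for the class include this pair.

For one more pair from the class, estimate the difference in free energy by the one in electronic energy; eight times out of ten the two lie within 1.3 kcal/mol; the lower member stays the lower in 29 of 38 pairs that can be ranked; a difference changes by 0.5 kcal/mol in the median, a reaction energy on its own shifts by 17.2 kcal/mol: at least twice as much; the counts compare one setting with the other and give no verdict on the harmonic treatment.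

This pair: a change of 0.9 kcal/mol in the difference, within the 1.3 kcal/mol that covers eight pairs in ten; the call is too close in electronic energy; in free energy the lower reaction energy belongs to the trifluoromethyl member.

How often such an estimate holds was counted on some computed cases of the class; for further cases it may hold less often.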